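`c1csc([C:4]#[N+:2][O-:5])c1.O=C/[CH:1]=[CH:8]/c1ccco1`

Two bonds have to be made, C4-C8 and O5-C1, and both can be read from the reaction as drawn: `c1csc([C:4]#[N+:2][O-:5])c1.O=C/[CH:1]=[CH:8]/c1ccco1>>O=C[C@H:1]1[O:5][N:2]=[C:4](c2cccs2)[C@@H:8]1c1ccco1`. Nothing breaks outright. C8-C1 drops to a single bond, and C4-N2, drawn triple in `[O-:5][N+:2]#[C:4]c1cccs1`, is drawn double in the product. In that first partner, C4 carries the thiophene ring, N2 bears a formal positive charge and O5 a formal negative charge. In the second partner, `O=C/[CH:1]=[CH:8]/c1ccco1`, C1 carries the aldehyde group and C8 carries the furan ring. The product, `O=C[C@H:1]1[O:5][N:2]=[C:4](c2cccs2)[C@@H:8]1c1ccco1`, contains a new five-membered ring of C1, O5, N2, C4 and C8, with both substituents of the former double bond still in place. As drawn, from left to right, this step is a 1,3-dipolar cycloaddition of a nitrile oxide to an alkene.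

The saddle point and the minima on both sides were optimised at B3LYP-D3(BJ)/def2-SVP, and each further level in this account is a single point on those geometries. At the saddle point, the reacting atoms form a ring of five atoms. Its shape is s-cis: the oxygen of the non-reacting carbonyl group on C1 lies on the same side of its bond to C1 as the double bond C8-C1. How high is this saddle point at the level of its own optimisation? What figure does each further level assign to it, and how far does that figure stand from the first?

The level is B3LYP-D3(BJ)/def2-SVP in the gas phase, the energies are given in electronic energy and a barrier is counted from the separated molecules, unless something else is named. The optimised saddle point carries a barrier that comes to 9.3 kcal/mol above the separated molecules, in electronic energy at B3LYP-D3(BJ)/def2-SVP in the gas phase. A single point on this structure yields a barrier that comes to 9.1 kcal/mol above the separated molecules, in electronic energy at PBE0-D3(BJ)/def2-SVP//B3LYP-D3(BJ)/def2-SVP in the gas phase. The next single point yields a barrier that comes to 12.4 kcal/mol above the separated molecules, in electronic energy at PBE0-D3(BJ)/def2-TZVP//B3LYP-D3(BJ)/def2-SVP in the gas phase. The series continues with a barrier that comes to 12.5 kcal/mol above the separated molecules, in electronic energy at M06-2X/6-31G(d)//B3LYP-D3(BJ)/def2-SVP in the gas phase. It closes with a barrier that comes to 14.1 kcal/mol above the separated molecules, in electronic energy at M06-2X/6-311+G(d,p)//B3LYP-D3(BJ)/def2-SVP in the gas phase.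

What does the whole step come to, from the two starting molecules to the ring product? The level of the optimisation returns a -32.3 kcal/mol reaction energy between the separate, relaxed molecules of the two sides, in electronic energy at B3LYP-D3(BJ)/def2-SVP in the gas phase. The single points, in the same sequence, begin with a -39.1 kcal/mol reaction energy between the separate, relaxed molecules of the two sides, in electronic energy at PBE0-D3(BJ)/def2-SVP//B3LYP-D3(BJ)/def2-SVP in the gas phase. Next comes a -35.7 kcal/mol reaction energy between the separate, relaxed molecules of the two sides, in electronic energy at PBE0-D3(BJ)/def2-TZVP//B3LYP-D3(BJ)/def2-SVP in the gas phase. The third entry is a -44.4 kcal/mol reaction energy between the separate, relaxed molecules of the two sides, in electronic energy at M06-2X/6-31G(d)//B3LYP-D3(BJ)/def2-SVP in the gas phase. The fourth is a -40.3 kcal/mol reaction energy between the separate, relaxed molecules of the two sides, in electronic energy at M06-2X/6-311+G(d,p)//B3LYP-D3(BJ)/def2-SVP in the gas phase.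

There remains the distance of each barrier from the value at the level of the optimisation, taken in the same sequence. To begin, going from B3LYP-D3(BJ)/def2-SVP to PBE0-D3(BJ)/def2-SVP//B3LYP-D3(BJ)/def2-SVP, in electronic energy in the gas phase, moves the barrier, counted from the separated molecules, by 0.2 kcal/mol: the two values count as about the same. Next, going from B3LYP-D3(BJ)/def2-SVP to PBE0-D3(BJ)/def2-TZVP//B3LYP-D3(BJ)/def2-SVP, in electronic energy in the gas phase, raises the barrier, counted from the separated molecules, by 3.1 kcal/mol. Then, going from B3LYP-D3(BJ)/def2-SVP to M06-2X/6-31G(d)//B3LYP-D3(BJ)/def2-SVP, in electronic energy in the gas phase, raises the barrier, counted from the separated molecules, by 3.2 kcal/mol. Finally, going from B3LYP-D3(BJ)/def2-SVP to M06-2X/6-311+G(d,p)//B3LYP-D3(BJ)/def2-SVP, in electronic energy in the gas phase, raises the barrier, counted from the separated molecules, by 4.8 kcal/mol.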